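For the reaction `O=[C:4]=[CH:2]F.CC(C(C)C)=[C:1]=[O:8]>>C/C(C(C)C)=[C:1]1\[C@H:2](F)[C:4](=O)[O:8]1`, which bonds change, and between which labelled atoms? Fluorine and hydrogen sit on C2 of `O=[C:4]=[CH:2]F`, and C2 is double-bonded to C4, the central carbon of this ketene, which also carries an unlabelled oxygen by a double bond. In `CC(C(C)C)=[C:1]=[O:8]`, the central carbon C1 is double-bonded to O8 and to an unlabelled carbon, and that carbon bears a methyl group and an isopropyl group. The step drawn here, read from left to right, is a [2+2] cycloaddition of two ketenes to a 4-alkylidene beta-lactone (the diketene type).

Each ketene brings two labelled atoms: C2 and C4 come from the fluorine-bearing molecule, while C1 and O8 come from its partner. Two bonds form, and each of them joins one molecule to the other. C2-C1 links the fluorine-bearing end of the first ketene to the central carbon of the second. C4-O8 links the central carbon of the first ketene to the oxygen of the second. C2-C4 drops to a single bond, and C1-O8 drops to a single bond. No atom leaves either molecule, and the product contains every atom of both.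

The product `C/C(=[C:1]1/[O:8][C:4](=O)[C@H:2]1F)C(C)C` holds a new four-membered ring made up of C1, C2, C4 and O8. In it, C2 bears fluorine and hydrogen and is drawn as a stereocentre, C4 keeps its unlabelled oxygen as a carbonyl group, O8 links C4 to C1, and C1 carries the double bond out of the ring to the carbon with the methyl and isopropyl groups.

B3LYP-D3(BJ)/def2-SVP, gas phase, for energies, geometries and harmonic frequencies alike; in this class two molecules meet at the saddle point, and both barriers count from the separated molecules. The energy that vibrations keep at absolute zero, the zero-point energy, differs between starting point and saddle point: that difference is added. 12.3 kcal/mol in electronic energy, 13.5 kcal/mol with zero-point energy: a correction of +1.2 kcal/mol. In the 272 reactions counted for this class the median correction is +1.3 kcal/mol, four in five from +0.8 kcal/mol to +1.9 kcal/mol. For a further reaction of the class: its electronic barrier plus 1.3 kcal/mol, margin 0.6 kcal/mol: enough in at least four of five counted reactions. Here: 13.6 kcal/mol by the sum, 13.5 kcal/mol by the calculation: 0.1 kcal/mol apart, inside the margin.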